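In `FC(F)(F)[C:2]([O:7][CH2:9][C:5](F)=[CH2:6])=[NH:8]>>FC(F)(F)[C:2](=[O:7])[NH:8][CH2:6][C:5](F)=[CH2:9]`, the groups on and next to the reacting atoms can be read off the drawing. C2, the central carbon of the imidate function, carries a trifluoromethyl group as its one substituent outside the reacting atoms. N8 carries a single hydrogen on both sides of the arrow. C5 carries a fluorine atom, again on both sides. Both molecules are open chains as drawn. C9 and C6 are the two terminal carbons of the allyl unit: in the reactant C9 is a methylene joined to O7 and C6 is a methylene end doubly bonded to C5; in the product the two have traded roles, with C6 a methylene joined to N8 and C9 the methylene end doubly bonded to C5.

As drawn, from left to right, this step is a [3,3]-sigmatropic rearrangement of an allylic imidate to an amide (the Overman type).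

The reactant is the imidate: C2 is joined to O7 by a single bond and to N8 by a double bond, and O7 is linked through C9 to the fluorinated alkene. The product is the amide: O7 is the carbonyl oxygen on C2, and N8 stands between C2 and C6. Two bonds between labelled atoms are exchanged. N8-C6 forms, a new bond joining the imine nitrogen to the methylene end of the alkene. O7-C9 breaks, which detaches the oxygen from the allyl unit. Four other bonds change order in the same step, and the drawn structures show each of them. C2-O7 rises to a double bond and N8-C2 drops to a single bond, so the double bond at C2 passes from nitrogen to oxygen. C9-C5 rises to a double bond and C5-C6 drops to a single bond, so the carbon-carbon double bond passes from one side of C5 to the other. C2 stays joined to the trifluoromethyl carbon, O7 and N8, and C5 stays joined to fluorine, C9 and C6. O7 ends with C2 as its sole neighbour, and N8 ends with C2, C6 and its hydrogen. At the saddle point the reacting atoms form a ring of six atoms, a chair, running C2, O7, C9, C5, C6, N8 and back to C2. C9 and C6 carry hydrogens alone.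

Energies are electronic, at B3LYP-D3(BJ)/def2-SVP in the gas phase, counted from the minimum at the reactant end of the path; how far a bond has come means the share made of its change in Wiberg bond order between the path's two ends. The step has a barrier of 35.3 kcal/mol and a reaction energy of -20.2 kcal/mol. The saddle point in numbers: N8-C6 2.19 Å (bond order 0.32) and O7-C9 1.97 Å (bond order 0.38). At the saddle point the two forming and breaking bonds have come 45% of their way on the mean; its class, 90 steps computed alike, has a median of 45%, with eight of ten from 43% to 48%: this step lies inside that span. Halved at the median of their reaction energies, -19.1 kcal/mol, these steps show a median of 45% at the saddle points of the more downhill half and of 46% in the other half: within a point of each other: in this class the two halves do not part; this step is of the more downhill half. The 87 classes computed alike, cut in three by their median reaction energies: in the most downhill third (-107.9 kcal/mol to -31.5 kcal/mol) the classes' saddle points lie at a median of 27%, in the middle third at 39%, in the third at the uphill end (-9.5 kcal/mol to +39.7 kcal/mol) at 51%; this step's class, at -19.1 kcal/mol, is of the middle third; for related steps textbooks know this direction, the more downhill the earlier the saddle point, as the Hammond postulate. In 0 of every 100 steps of this step's class the bond that stands in N8-C6's place is further along at the saddle point than the one in O7-C9's, in 92 the other way round; in 8 the two are level or no call can be made; in this step O7-C9 is the further along. A next step of this step's class has 3 points to allow for around the class's median: eight of ten or more of its steps keep within that.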